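In `N1[CH:5]([OH:9])[CH:8]1[CH:3]=[O:2]>>N([CH:5]=[O:9])/[CH:8]=[CH:3]\[OH:2]` O2-H9 forms. O9-H9 breaks, and C5-C8 breaks. The steps of one class all share one pattern of changing bonds between the same elements; in this step a hydrogen-oxygen bond forms, a carbon-carbon bond breaks, a hydrogen-oxygen bond breaks, a carbon-carbon single bond becomes a double bond, a carbon-oxygen single bond becomes a double bond and a carbon-oxygen double bond becomes a single bond; the members are steps that start from one molecule, taken from two public data sets and computed anew. The class takes in which changing bonds share an atom and leaves out all else in a structure; in size the members go up to 10 non-hydrogen atoms. The reactant, `[O:2]=[CH:3][CH:8]1N[CH:5]1[OH:9]`, is an aziridine: a three-membered ring of the nitrogen, C5 and C8, with a hydrogen on the nitrogen. C5 carries one hydrogen and a hydroxyl group, O9 with H9. Next door, C8 carries one hydrogen and a formyl group, whose carbon is C3 and whose oxygen is O2. H9 passes from O9 to O2. At the saddle point the reacting atoms form a ring of six atoms. C5-C8 is the ring bond between the two substituted carbons, and its loss opens the three-membered ring. C5-O9 rises to a double bond, C3-C8 rises to a double bond, and C3-O2 drops to a single bond. The product, `[O:9]=[CH:5]N/[CH:8]=[CH:3]\[OH:2]`, is an open chain, a formamide at one end and an enol at the other: the nitrogen now bears a formyl group made of C5 and O9, and the new C3-C8 double bond carries the nitrogen on C8 and a hydroxyl group, O2 with the former H9, on C3, the two cis as drawn. Geometries from B3LYP-D3(BJ)/def2-SVP; on them electronic energies in the gas phase, barriers from the minimum at the reactant end of the path. 10.2 kcal/mol at B3LYP/def2-SVP, 10.1 kcal/mol at B3LYP-D3(BJ)/def2-SVP: this step's barrier moves by -0.1 kcal/mol between the two. The class's own record, 36 steps computed alike: a median move of -0.5 kcal/mol, eight of ten from -0.8 kcal/mol to 0.0 kcal/mol: this step lies inside that span. A small median move, -0.5 kcal/mol: the allowance is what to mind; for a next step of this class computed alike, add the class's median to its barrier at B3LYP/def2-SVP and allow 0.5 kcal/mol either way for the barrier at B3LYP-D3(BJ)/def2-SVP: eight of ten or more of the counted steps lay inside. Left as it stands, this step's 10.2 kcal/mol at B3LYP/def2-SVP lies 0.1 kcal/mol from its barrier at B3LYP-D3(BJ)/def2-SVP; once the median is added the distance is 0.4 kcal/mol (the sum: 9.7 kcal/mol): within the allowance; for this one step adding the median widens the miss. This step is one of the 36 steps counted.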